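The same two molecules stand at the start of both paths. One is the dipole `[CH2:8]=[NH+:1][CH2-:6]`, a chain of three heavy atoms with N1 in the middle, a formal positive charge on N1, a formal negative charge on the end carbon C6, and a double bond from N1 to the other end carbon, C8. The other is the alkene `CC(C)(C)O/[CH:7]=[CH:2]/C`, whose double bond joins C7, the carbon that bears the tert-butoxy group through its oxygen, to C2, the carbon that bears the methyl group.

Which bonds does each path make? Written out, the exo path is `[CH2:8]=[NH+:1][CH2-:6].CC(C)(C)O/[CH:7]=[CH:2]/C>>CC(C)(C)O[C@@H:7]1[CH2:6][NH:1][CH2:8][C@H:2]1C`, and the endo path is `[CH2:8]=[NH+:1][CH2-:6].CC(C)(C)O/[CH:7]=[CH:2]/C>>CC(C)(C)O[C@H:7]1[CH2:6][NH:1][CH2:8][C@@H:2]1C`. The atoms line up alike in the two: C8-C2 forms and C6-C7 forms. C8-N1 drops to a single bond, and C2-C7 drops to a single bond. A ring of five atoms closes, with the sequence N1, C6, C7, C2, C8 around it.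

What then tells the paths apart, if the bonds do not? Their names, exo and endo, and the reference group for these names is the methyl group on the alkene. As drawn, the exo path ends in `C[C@@H:2]1[CH2:8][NH:1][CH2:6][C@H:7]1OC(C)(C)C` and the endo path in `C[C@H:2]1[CH2:8][NH:1][CH2:6][C@@H:7]1OC(C)(C)C`; the two are mirror images, with opposite configurations at C2 and at C7, but each path gives both enantiomers. Two terms need fixing for what comes: by bond order is meant the Wiberg bond order in the IAO basis, by charge the IAO charge, at B3LYP-D3(BJ)/def2-SVP. Three things are open. How far have C8-C2 and C6-C7 come at each transition state? How high is the barrier on each path? And where do the two transition states differ from each other?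

On the exo path the reacting atoms form a ring of five atoms at the transition state. Which of the two new bonds has come further there? In the calculation, C6-C7 and C8-C2 are about equally far along at the exo transition state. The endo path also has a ring of five reacting atoms at its transition state. The same question goes to it, and the optimised structure answers that C8-C2 and C6-C7 are about equally far along at the endo transition state. Where on the way from the separate molecules to the ring do the two saddle points stand? The transition state is early in both paths.

How high are the barriers? The energies need their convention first: the level is ωB97M-V/def2-TZVP//B3LYP-D3(BJ)/def2-SVP in the gas phase, the energies are given in electronic energy and a barrier is counted from the separated molecules, unless something else is named. With both paths starting from the same molecules, the barrier in electronic energy above the separated molecules at ωB97M-V/def2-TZVP//B3LYP-D3(BJ)/def2-SVP in the gas phase on the endo path, 2.3 kcal/mol, and that on the exo path, 2.6 kcal/mol, are about the same. Set side by side, the barrier in electronic energy above the separated molecules at ωB97M-V/def2-TZVP//B3LYP-D3(BJ)/def2-SVP in the gas phase of the exo path and that of the endo path lie 0.3 kcal/mol apart, which counts as about the same. The endo path and the exo path lie too close to name a winner.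

Where do the two transition states differ? The two paths are about the same in the share of its change in bond order that C8-C2 has made, the share of its change in bond order that C6-C7 has made, the charge on C8 and the charge on C7, all at the transition state. The carbon C6 is the end of the dipole that bears the formal negative charge as drawn. At this atom, the charge on C6 at the exo transition state, -0.30 e, is more positive than that at the endo transition state, -0.33 e. On C2, the alkene carbon that is bonded to C8 in the ring, the exo path shows -0.20 e on C2 at the exo transition state, and the endo path shows -0.18 e on C2 at the endo transition state.

What of the far side of the two paths, where each ring stands finished? The reaction energy in electronic energy between the separate, relaxed molecules of the two sides at ωB97M-V/def2-TZVP//B3LYP-D3(BJ)/def2-SVP in the gas phase on the endo path, -71.3 kcal/mol, and that on the exo path, -71.3 kcal/mol, are about the same. A second pair of barriers stands beside the first: the barrier in electronic energy above the separated molecules at B3LYP-D3(BJ)/def2-SVP in the gas phase on the endo path, 0.1 kcal/mol, and that on the exo path, 0.7 kcal/mol, are about the same.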